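How high is the barrier for swinging one ring unit past the other in this molecule? Start with the drawing, and keep the labels handy.

`C1C(CCC1)N1[CH2:6][c:5]2[c:1]([cH:9]ccc2C1=O)-[c:7]1[n:3]c2c(cccc2)n[c:2]1[OH:4]`

One unit is a lactam: a benzo ring fused to a ring holding the carbonyl, the nitrogen with its cyclopentyl group, and the methylene carbon that carries H6. C1 of the benzo ring sits beside the fusion carbon C5 and carries the other unit, a diazine ring fused to a benzo ring of its own. Start and end are drawn alike, with no bond made or broken, and the bond C7-C1 between the units is the moving part. What happens here is a biaryl-type turn through the plane. Around C7-C1, C2 bears a hydroxy group, N3 is bare, C5 belongs to a fused ring and C9 bears a hydrogen. Going through the plane brings C2 past C9 and N3 past C5. Those are the pairs to watch. The neural network potential OrbMol v2 supplied the geometries and energies. Before any output was opened, a forecaster looked at the same drawing and the motion alone.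

The forecaster took the contacts one at a time. On the C2 side, the hydroxyl oxygen O4 was pressed against H9, but the forecaster judged oxygen small and pictured the hydroxyl hydrogen pointing away toward the neighbouring ring nitrogen, leaving the oxygen lone pairs facing H9, which made the contact partly attractive. On the other side the forecaster saw the main relief: N3 carried no hydrogen, and its in-plane lone pair faced C5 and the methylene carbon bearing H6. That methylene was tied back in its ring with its outer angle splayed away from the moving bond, and its hydrogens straddled the nitrogen lone pair above and below the plane, so the repulsion was judged mild. The cyclopentyl group and the lactam carbonyl were taken as spectators, and conjugation between the rings was counted as favouring flatness and offsetting some of the strain. The forecaster therefore settled on a moderately twisted minimum, somewhat beyond a plain biaryl on account of the oxygen, and a low planar barrier, with the motion staying easy.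

Now open the calculation. The potential imitates ωB97M-V with def2-TZVPD. Geometry comes first in my notes. The twist of one ring against the other reads 0° at the saddle point, against about 35° in the first minimum and about 35° in the second minimum. The torsion angle C2-C7-C1-C5 is 180° at the saddle. Next, the contacts from the forecast. At the transition state, where C2 meets C9, O4···H9 is down to 2.09 Å. At the saddle point, where N3 meets C5, N3···H6 is down to 2.54 Å. After those, the bond itself and an angle beside it. C7-C1 is 1.48 Å in the first minimum, 1.49 Å at the transition state and 1.48 Å in the second minimum. The angle C7-C1-C9 moves from 123° through 124° at the transition state to 123°. Then the energies. Barriers start from the starting form, as gas-phase electronic energy. This turn costs a 1.0 kcal/mol barrier. The barrier is that of one starting conformer. The end lies at 0.0 kcal/mol against the start, which counts as level. Now the verdicts. On the barrier the forecaster said 4.2 kcal/mol, which is 3.2 kcal/mol too high. The forecast of 48° for the twist at the start was about 13° too wide. One last note for the file. Only this passage was computed, not the one that brings C2 past C5.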